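In `C[CH:4]=[C:2](O)O.C=[CH:6][O:3]N>>C=[CH:6][CH:4](C)[C:2](O)(O)[O:3]N`, C4-C6 and C2-O3 are the bonds to be made and C6-O3 is the bond to be broken. The steps classed with this one are steps that start from two molecules, taken from a public data set and computed anew; they share one pattern of bonds with it: a carbon-carbon bond forms, a carbon-oxygen bond forms, a carbon-oxygen bond breaks and a carbon-carbon double bond becomes a single bond. Of a structure only the changing bonds, and which of them have an atom in common, decide on membership; 10 non-hydrogen atoms is the largest member's size. One reactant, `C[CH:4]=[C:2](O)O`, is an alkene whose double bond joins C2 to C4. C2 carries two hydroxyl groups, and C4 carries a methyl group and one hydrogen. The other reactant, `C=[CH:6][O:3]N`, has a vinyl group joined through C6 to the oxygen O3. C6 carries one hydrogen and a double bond to a terminal methylene carbon, and O3 carries an amino group through a nitrogen-oxygen single bond. Each molecule offers two reacting atoms: C2 and C4 in the alkene, C6 and O3 in the other. At the saddle point these reacting atoms form a ring of four atoms, running C2, C4, C6, O3. C2-C4 drops to a single bond. The product, `C=[CH:6][CH:4](C)[C:2](O)(O)[O:3]N`, is one molecule. C6 now bears C4 in place of O3, which gives C4 a vinyl group beside its methyl group, its hydrogen and C2. C2 now bears three oxygen atoms: its two hydroxyl groups and O3, the oxygen of an aminooxy group. In this class two molecules meet at the saddle point; its barriers here are measured from the separated molecules, at B3LYP-D3(BJ)/def2-SVP, on that level's own geometries and harmonic frequencies, each gas ideal at 1 atm, 298.15 K. To the electronic barrier are added the changes in zero-point energy and thermal enthalpy and the entropy term, which is minus the temperature times the change in entropy. This step's barrier goes from 47.3 kcal/mol in electronic energy to 61.4 kcal/mol in free energy: by +14.1 kcal/mol. Taken alone the entropy term amounts to +14.4 kcal/mol; joining two freely moving molecules into one unit at the saddle point trades translation and rotation for vibration. +12.6 kcal/mol is the median correction over 170 of the class's steps, and +9.8 kcal/mol to +14.2 kcal/mol holds four in five of them; the step told here lies inside that range. With 12.6 kcal/mol added, the electronic barrier met the barrier in free energy within 2.8 kcal/mol in at least four of five counted steps; the same serves for a further step of the class. Tried on this step: 47.3 kcal/mol and 12.6 kcal/mol add up to 59.9 kcal/mol; the calculation gives 61.4 kcal/mol: 1.5 kcal/mol off, inside the margin.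

How often such an estimate holds was counted on some computed cases of the class; for further cases it may hold less often.

On the same geometries the more reliable ωB97M-V/def2-TZVP gives this step an electronic barrier of 54.5 kcal/mol.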